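`CC[C@@:4]1(C2CC2)[CH2:6][C:5](=O)[O:7]1`

The bonds that must change are C6-C4, O7-C5, C6-C5 and C4-O7, in the reaction `CC[C@@:4]1(C2CC2)[CH2:6][C:5](=O)[O:7]1>>CC[C:4](C1CC1)=[O:7].O=[C:5]=[CH2:6]`. As drawn, from left to right, this step is a [2+2] cycloreversion of a beta-lactone to a ketene and a carbonyl compound.

The reactant `CC[C@@:4]1(C2CC2)[CH2:6][C:5](=O)[O:7]1` is built on a four-membered ring of C4, C6, C5 and O7. C4 is the quaternary carbon of the ring: besides C6 and O7 it bears an ethyl group and a cyclopropyl group, and it is the one stereocentre of the molecule as drawn. C6 is a methylene carbon that joins C4 to C5. C5 is the carbonyl carbon of the lactone: it bears an unlabelled exocyclic oxygen through a double bond and links C6 to the ring oxygen O7. O7 is bonded to C5 and C4 and carries no hydrogen.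

Of the four ring bonds, two are cut: C6-C4 breaks, and O7-C5 breaks. These two bonds lie opposite each other in the ring, so the ring opens into two fragments, each holding two of its atoms: C4 with O7, and C5 with C6. The other two ring bonds stay between their atoms: C6-C5 rises to a double bond, and C4-O7 rises to a double bond. No bond forms between atoms that were apart in the reactant.

The products are two molecules. `CC[C:4](=[O:7])C1CC1` is ethyl cyclopropyl ketone, with C4 now a carbonyl carbon bearing O7, the ethyl group and the cyclopropyl group, and with no stereocentre. `[CH2:6]=[C:5]=O` is ketene, in which C5 now has double bonds to C6 and to its exocyclic oxygen, and C6 keeps its two hydrogens as a terminal methylene. The ethyl chain and the cyclopropyl ring take part in none of the bond changes as drawn.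

B3LYP-D3(BJ)/def2-SVP, gas phase, for energies, geometries and harmonic frequencies alike; in this class one molecule passes through the saddle point, and both barriers count from the reactant at its lowest located minimum. Zero-point energy is what a molecule's vibrations keep at absolute zero; a barrier takes in its change from starting point to saddle point. In electronic energy 48.2 kcal/mol, with zero-point energy 45.6 kcal/mol: this reaction's correction comes to -2.6 kcal/mol. Over 166 counted reactions of the class: a median of -3.0 kcal/mol, -3.5 kcal/mol to -2.6 kcal/mol for four in five. Among these reactions a correction of -3.0 kcal/mol brought the electronic barrier to the one with zero-point energy, within a margin of 0.5 kcal/mol, in at least four cases in five. Here: 48.2 kcal/mol less 3.0 kcal/mol leaves 45.2 kcal/mol, against 45.6 kcal/mol computed: 0.4 kcal/mol apart, inside the margin.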